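Which bonds have to be made and which broken, atom by atom, in `CC[C:4]#[N+:3][N-:9]C.Fc1ccc([C:5]#[CH:2])cc1>>CC[c:4]1[n:3][n:9](C)[c:5](-c2ccc(F)cc2)[cH:2]1`? As drawn, from left to right, this step is a 1,3-dipolar cycloaddition of a nitrile imine to an alkyne.

Two bonds form, and both are new on the product side: C4-C2 and N9-C5. What goes from the drawing are two triple bonds, the one between C4 and N3 and the one between C2 and C5. Each of these two atom pairs is still bonded in the product, as a pair of neighbours in its ring.

What are the two molecules on the left? The first, `CC[C:4]#[N+:3][N-:9]C`, is an open chain of three reacting atoms, C4, N3 and N9. C4 is triply bonded to N3, N3 bears a formal positive charge, and N9 bears a formal negative charge. The second, `[CH:2]#[C:5]c1ccc(F)cc1`, is a terminal alkyne, with its triple bond between C2 and C5.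

What stands on the right? There is one molecule, `CC[c:4]1[cH:2][c:5](-c2ccc(F)cc2)[n:9](C)[n:3]1`, a pyrazole. Its five-membered ring runs from C4 to N3, N9, C5 and C2 and closes back to C4. It bears no formal charges.

What do the reacting atoms carry? C4 carries an ethyl group and N9 a methyl group. C5 carries a benzene ring with fluorine para to the point of attachment, and C2 carries a hydrogen. In the ring, the methyl-bearing N9 is bonded to the aryl-bearing C5, and the ethyl-bearing C4 is bonded to C2.

Both levels are run on one set of geometries, from B3LYP-D3(BJ)/def2-SVP; electronic energies in the gas phase are used throughout; reaction energies are differences between the separate, relaxed molecules of the two sides. For this step the calculation gives a reaction energy of -110.4 kcal/mol at B3LYP-D3(BJ)/def2-SVP and of -102.1 kcal/mol at B3LYP-D3(BJ)/def2-TZVP; the shift is +8.3 kcal/mol. Among the 384 steps counted for this class, the median shift is +8.7 kcal/mol, with eight of ten between +7.9 kcal/mol and +10.2 kcal/mol; this step, one of those counted, lies inside that span. On a further step of the class, the estimate of the reaction energy at B3LYP-D3(BJ)/def2-TZVP is the value at B3LYP-D3(BJ)/def2-SVP plus 8.7 kcal/mol, usually to within 1.5 kcal/mol, as far as that span reaches from the median; what the margin covers is the shift's spread among the counted steps, not the error of either level. This step by the rule: -110.4 kcal/mol plus 8.7 kcal/mol comes to -101.7 kcal/mol, where B3LYP-D3(BJ)/def2-TZVP gives -102.1 kcal/mol; 0.4 kcal/mol apart, inside the margin.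

How often such an estimate holds was counted on some computed cases of the class; for further cases it may hold less often.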